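A: How do I think this step through from the drawing?

B: Ask one pointed thing: at the transition state, which of the new carbon-carbon bonds is the shorter? Take the reaction as drawn: `CC(C)CNC(/[CH:9]=[CH:8]/[C@H]([C@H](O)CCC)O)=O.[CH:3]1[CH:6]=[CH:7]C[CH:1]=1.FC(c1cc(cc(c1)C(F)(F)F)NC(NC1CCCCC1)=S)(F)F>>O[C@@H]([C@H](O)CCC)[C@@H:8]1[C@H:9]([C@H:1]2[CH:3]=[CH:6][C@@H:7]1C2)C(=O)NCC(C)C.c1(cc(cc(c1)C(F)(F)F)NC(=S)NC1CCCCC1)C(F)(F)F`

The reaction is a Diels-Alder reaction of an unsaturated carbonyl compound with a thiourea beside it.

Now read the labels. In the substrate, C8 and C9 are the carbons of the double bond. C9 carries the carbonyl carbon of the amide group. C8 carries the carbon with a hydroxy group, and the next carbon along the chain bears a second hydroxy group. In the cyclopentadiene, C7 is double-bonded to C6 and C3 is double-bonded to C1, while a methylene group joins C1 and C7. C8-C7 forms and C9-C1 forms. C8-C9 falls to a single bond, as do C7-C6 and C3-C1, and C6-C3 rises to a double bond. In the product, the methylene group bridges C1 and C7. The aryl cyclohexyl thiourea stands on both sides of the arrow, drawn the same.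

So the open questions are these. Does the carbon next to the carbonyl group, or the carbon on the hydroxy side, have the shorter contact at the saddle point? How far has each bond changed there? And how high does the barrier lie? OrbMol v2 (a neural network potential) yielded both energies and geometries. The potential was built to copy ωB97M-V with def2-TZVPD. Energies and geometries both carry a correction from a small network trained on related steps at the potential's target DFT level.

Take the lengths now. C8-C7 at the saddle, 2.11 Å, is shorter than C9-C1, 2.33 Å. For scale, the computation shows C8-C7 of length 1.56 Å at the product end and C9-C1 measuring 1.57 Å in the path's last minimum.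

What of the bonding itself? For this question, bond orders are Wiberg's, by GFN2-xTB. The new contacts carry a bond order of 0.38 for C8-C7 in the transition structure and a bond order of 0.26 for C9-C1. The old double bond of the substrate shows a bond order of 1.46 for C8-C9. Across the cyclopentadiene carbons there are a bond order of 1.44 for C7-C6, a bond order of 1.39 for C6-C3 and a bond order of 1.50 for C3-C1.

Only now come the energies. The measure is gas-phase electronic energy, from the minimum at the start of the path; in that minimum the molecules form a single complex. This step has an 18.2 kcal/mol barrier. Its balance is a -27.6 kcal/mol reaction energy from one end of the path to the other, the products lying together as one complex. The start is one located arrangement of the partners, in one conformer, which need not be the lowest. A hydrogen bond that is not drawn joins a hydrogen on nitrogen of the aryl cyclohexyl thiourea to a carbonyl oxygen at all three points. A hydrogen bond that is not drawn joins another hydrogen on nitrogen of the aryl cyclohexyl thiourea to a carbonyl oxygen at all three points.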